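How far along its path does the saddle point of this step lie, and does the step go with the others of its class?

Good question, and we can begin with the drawing alone, `COC[C:8](=[CH2:5])[N-:4][N+:2]#[C:7]C>>COC[C:8]1=[N:4][N:2]=[C:7](C)[CH2:5]1`, reading off which groups sit at the reacting atoms. On the left, C8 bears a methoxymethyl group, whose methylene is joined to C8 and whose oxygen carries a methyl group. C7 bears a plain methyl group. C5 is a terminal methylene with two hydrogens, doubly bonded to C8. N4 and N2 bear no group at all: N4 is joined to C8 and N2, and N2 is joined to N4 and C7. Formal charges stand on these two nitrogens, minus on N4 and plus on N2, and the reactant is neutral overall. The reactant is an open chain of reacting atoms in the order C5, C8, N4, N2, C7, with the methoxymethyl group on its second atom and the methyl group on its fifth.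

As drawn, from left to right, this step is a 1,5-electrocyclisation of an N-vinyl nitrile imine.

Now walk along that chain from reactant to product. One bond forms: C7-C5, between the two ends of the chain, the methylene carbon and the carbon of the triple bond. C8-C5, double as drawn, drops to a single bond. N4-C8, single as drawn, rises to a double bond. C7-N2, triple as drawn, becomes a double bond in the product. N4-N2 is drawn as a single bond on both sides of the arrow.

The product is a neutral five-membered ring of C8, N4, N2, C7 and C5, and the formal charges of the reactant are gone from its drawing. The groups stay where they were. The methoxymethyl group remains on C8, now a ring carbon doubly bonded to N4. The methyl group remains on C7, now a ring carbon doubly bonded to N2. C5 keeps its two hydrogens and is a ring methylene between C7 and C8. The two nitrogens stand side by side in the ring and bear no group here either.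

The path followed from the saddle point down to both ends tells us where along the way the saddle point stands.

At B3LYP-D3(BJ)/def2-SVP in the gas phase: electronic energies, counted from the minimum at the reactant end of the path; a bond's progress is the share made of its change in Wiberg bond order between the path's two ends. The step has a barrier of 17.4 kcal/mol and a reaction energy of -39.5 kcal/mol. At the saddle point C7-C5 measures 2.41 Å (bond order 0.33). The 104 steps of its class, computed alike, have a median of 26% for how far the forming bond has come at the saddle point, and eight of ten lie between 25% and 28%; here it is 26%: this step lies at that median. These steps split at their median reaction energy, -39.9 kcal/mol: the more downhill half has its saddle points at a median of 26%, the other half at 27%: within a point of each other: in this class the two halves do not part; this step is of the less downhill half. Beside two other classes computed alike, from the most downhill on, each with its median reaction energy and the median of how far the bonds have come at its saddle points: this step's own class, 104 steps: -39.9 kcal/mol, 26%; 376 steps of the kind a [2+2] cycloaddition of a ketene with a carbonyl compound to a beta-lactone: -30.4 kcal/mol, 34%; 37 steps of the kind a five-centre loss of nitrous acid from a nitroalkane: +18.9 kcal/mol, 61%. Within 2 points of the median of this step's class: there lie eight of ten or more of its steps, and so much a next step of the class has to allow for. This step's reaction energy is better taken from ωB97M-V/def2-TZVP, which on the same geometries gives -50.7 kcal/mol. At ωB97M-V/def2-TZVP the median reaction energy for this step's class would be about -51 kcal/mol in place of -39.9 kcal/mol.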